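`[H]/N=[CH:3]\[CH:8](O)/[N:6]=[N:1]/C`

The ring to keep in mind exists at the saddle point: four reacting atoms, C3, C8, N6 and N1, in the reaction `[H]/N=[CH:3]\[CH:8](O)/[N:6]=[N:1]/C>>[H]/N=[CH:3]\[N:1](C)/[N:6]=[CH:8]/O`. The class of this step gathers steps that start from one molecule, drawn from a public data set and recomputed at one level, in each of which, as here, a carbon-nitrogen bond forms, a carbon-carbon bond breaks, a carbon-nitrogen single bond becomes a double bond and a nitrogen-nitrogen double bond becomes a single bond. The class takes in which changing bonds share an atom and leaves out all else in a structure; in size the members go up to 10 non-hydrogen atoms.

Note to self on the reactant: it is one open-chain molecule built around C8, a saturated carbon carrying one hydrogen and a hydroxyl group. C8 has two further neighbours. One is C3, the carbon of an imine: C3 has one hydrogen and a double bond to a nitrogen with a hydrogen of its own. The other is N6, which is double-bonded to N1 in an azo unit, and N1 carries the methyl group. N6 has no substituent beyond C8 and N1. Now the changes. C8-C3 breaks and C3-N1 forms, and the imine carbon ends up on N1, two bonds along the chain from its old partner. In the same step C8-N6 rises to a double bond and N6-N1 drops to a single bond. The product is again open-chain, and its new centre is N1, which now bears the methyl group, C3 and N6 through three single bonds. C8 now bears its hydrogen, its hydroxyl group and the new double bond to N6.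

The two barriers are taken from the minimum at the reactant end of the path; one level serves throughout, B3LYP-D3(BJ)/def2-SVP in the gas phase, for geometries and harmonic frequencies too; in this class one molecule passes through the saddle point. At absolute zero the vibrations still hold energy, the zero-point energy; its change up to the saddle point corrects the electronic barrier. This step's barrier: 63.7 kcal/mol in electronic energy, 61.3 kcal/mol with zero-point energy; the correction is -2.4 kcal/mol. -2.1 kcal/mol is the median correction over 31 of the class's steps, and -2.9 kcal/mol to -1.4 kcal/mol holds four in five of them; the step told here lies inside that range. For a further step of the class: its electronic barrier less 2.1 kcal/mol, margin 0.8 kcal/mol: enough in at least four of five counted steps. For this step the median correction gives 61.6 kcal/mol, the computed barrier 61.3 kcal/mol: a gap of 0.3 kcal/mol, inside the margin.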